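What can be read off the drawing before any calculation? The trifluoromethoxy member runs `[CH:2]#[N+:4][CH2-:1].FC(F)(F)OC[C:5]#[CH:9]>>FC(F)(F)OC[C:5]1=[CH:9][CH2:1][N:4]=[CH:2]1`. Its partner in the other member is the same three-atom molecule, `[CH:2]#[N+:4][CH2-:1]`, and only the terminal alkyne differs. C2 forms a bond to C5, and C1 forms a bond to C9. The product `FC(F)(F)OC[C:5]1=[CH:9][CH2:1][N:4]=[CH:2]1` holds a five-membered ring. Which groups stand near those atoms? In both alkynes C5 carries a methylene and C9 carries hydrogen. In `[CH:9]#[C:5]COC(F)(F)F` that methylene bears the oxygen of the trifluoromethoxy group. In `[CH:9]#[C:5]CCC(=O)OC` it bears a second methylene and then the ester group. The change sits beyond the methylene on C5, on neither atom that gains a bond.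

What should such a change do? The forecaster reasoned that the three-atom partner would act as a nucleophile. It argued that the barrier would depend on how low the empty orbital of the alkyne lay. It judged that an ester two saturated carbons away would leave an ordinary alkyl-substituted alkyne. It thought that the oxygen would reach the triple bond more effectively from one carbon away. The forecaster expected the trifluoromethoxy member to have the lower barrier, and it guessed a size for the gap.

Unless something else is named, an energy here is an electronic energy at ωB97M-V/def2-TZVP on geometries from B3LYP-D3(BJ)/def2-SVP in the gas phase, and a barrier is counted from the separated molecules. The blind forecast that the trifluoromethoxy member would have the lower barrier holds: the barrier in electronic energy above the separated molecules at ωB97M-V/def2-TZVP//B3LYP-D3(BJ)/def2-SVP in the gas phase for the trifluoromethoxy member, 5.2 kcal/mol, is lower than that for the (methoxycarbonyl)methyl member, 9.2 kcal/mol. On the width of the gap, the blind forecast of 1.5 kcal/mol for the gap by which the trifluoromethoxy member would lie below the other, both barriers taken in electronic energy above the separated molecules at ωB97M-V/def2-TZVP//B3LYP-D3(BJ)/def2-SVP in the gas phase, came out 2.5 kcal/mol too small. In the calculation, the barrier in electronic energy above the separated molecules at ωB97M-V/def2-TZVP//B3LYP-D3(BJ)/def2-SVP in the gas phase of the trifluoromethoxy member lies 4.0 kcal/mol below that of the (methoxycarbonyl)methyl member.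

What is there to see at the transition state? Charges are IAO charges and bond orders are Wiberg bond orders in the IAO basis, at B3LYP-D3(BJ)/def2-SVP. Where on the path does each member stand? The transition state is early in both members. Next come the progress of the forming bonds and the charges: the two members are about the same in the mean share of their change in bond order that the two forming bonds have made, the charge on C2, the charge on C1 and the charge on C5, all at the transition state.

Does C2-C5, the bond at the substituted carbon, stand apart from C1-C9? At the transition state of the (methoxycarbonyl)methyl member, C1-C9 and C2-C5 are about equally far along. Synchronicity puts both members on one scale: the synchronicity at the transition state of the trifluoromethoxy member, 0.89, is smaller than that at the transition state of the (methoxycarbonyl)methyl member, 0.95. That leaves C9, the atom that meets C1: the charge on C9 at the transition state of the (methoxycarbonyl)methyl member, -0.27 e, is more negative than that at the transition state of the trifluoromethoxy member, -0.24 e.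

Where does each step end? The reaction energy in electronic energy between the separate, relaxed molecules of the two sides at ωB97M-V/def2-TZVP//B3LYP-D3(BJ)/def2-SVP in the gas phase for the (methoxycarbonyl)methyl member, -94.8 kcal/mol, is higher than that for the trifluoromethoxy member, -97.6 kcal/mol. One check remains: does the gap hang on the method? The barrier in electronic energy above the separated molecules at B3LYP-D3(BJ)/def2-SVP in the gas phase for the (methoxycarbonyl)methyl member, 6.3 kcal/mol, is higher than that for the trifluoromethoxy member, 2.9 kcal/mol.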